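`[CH3:1][OH:6].C[C@H](c1ccoc1)[CH:8]=[O:9]>>[CH2:1]=[O:6].C[C@H](c1ccoc1)[CH2:8][OH:9]`

`[CH3:1][OH:6].CCC[C@@H](C)[CH:8]=[O:9]>>[CH2:1]=[O:6].CCC[C@@H](C)[CH2:8][OH:9]`

Read from left to right, both reactions drawn here are of one class: each is an uncatalysed transfer of two hydrogens from an alcohol to a carbonyl group.

What stays the same in both reactions is the hydrogen source and the reacting core. Methanol, `[CH3:1][OH:6]`, gives up two hydrogens: H1 from its carbon C1 and H6 from its oxygen O6. An aldehyde receives them at its carbonyl group, C8 and O9. In the 3-furyl member and the propyl member alike, H1-C8 and H6-O9 form, while H1-C1 and O6-H6 break. C1-O6 rises to a double bond, and C8-O9 drops to a single bond. The carbon next to C8 is a stereocentre in each aldehyde, and it carries a hydrogen and a methyl group in both members. Its remaining substituent is the one group that is changed. In the 3-furyl member, that group is a five-membered ring of four carbons and one oxygen, joined through a ring carbon that is not adjacent to the oxygen. In the propyl member, it is an unbranched chain of three carbons. The group sits further off from the reacting atoms, with the stereocentre between it and C8. The products are formaldehyde, `C=O`, and a primary alcohol in each member, `C[C@@H](CO)c1ccoc1` and `CCC[C@@H](C)CO`.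

The barriers are given in electronic energy, all of them at B3LYP-D3(BJ)/def2-SVP; one set of geometries, from the gas phase, serves both media; either member's barrier starts from the separated molecules; a gap is called only where it is larger than 1.0 kcal/mol. The 3-furyl member's barrier stands at 20.9 kcal/mol and the propyl member's at 22.2 kcal/mol in the gas phase: the 3-furyl member has the lower barrier, by 1.3 kcal/mol. In a conductor-like polarizable continuum model of acetonitrile the barrier is 23.2 kcal/mol for the 3-furyl member and 24.5 kcal/mol for the propyl member; the gap is 1.3 kcal/mol, and the lower barrier is the 3-furyl member's. Set against the gas phase, the conductor-like model of acetonitrile moves the 3-furyl member's barrier by +2.3 kcal/mol and the propyl member's by +2.3 kcal/mol: taken as the propyl member's barrier less the 3-furyl member's, the gap is +1.3 kcal/mol before the change and after, the same to the tenth. For the 250 pairs counted in this class, which 226 reactions make up, by size, the median move is 2.4 kcal/mol for a barrier and 0.4 kcal/mol for a gap, and eight gaps of ten move by 0.9 kcal/mol or less; of the 136 pairs whose gap is called in the gas phase, the order in the conductor-like model of acetonitrile is the same in 111, the reverse in none and too close to call in 25; this pair is one of those counted. Where a further pair of the class comes in, what the gap is in the gas phase serves as the estimate in the conductor-like model of acetonitrile, and eight of ten stay within 0.9 kcal/mol of that; a single barrier is another matter: its median move, 2.4 kcal/mol, is at least twice the gap's, 0.4 kcal/mol; how true the continuum model is lies outside these numbers. For this pair the gap's move is 0.0 kcal/mol: within the 0.9 kcal/mol that covers eight cases of ten; the 3-furyl member has the lower barrier in the gas phase and in the conductor-like model of acetonitrile alike: the order holds.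

How often such an estimate holds was counted on some computed cases of the class; for further cases it may hold less often.

The gas-phase barriers are better taken from ωB97M-V/def2-TZVP, which on the same geometries gives 29.8 kcal/mol for the 3-furyl member and 30.8 kcal/mol for the propyl member.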